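`[CuH:3]<-1<-2(<-[CH2:4]=[CH:2]1CC[C@@]1(N(C(CC)=O)N=C(S1)NC(=O)CC)C)<-[P](CC[P]2(C(C)C)C(C)C)(C(C)C)C(C)C`

We begin at the metal: beside Cu3 sit the hydrogen H3, the alkene C2-C4 held side-on, and phosphorus atoms. We put the whole step on the board: `[CuH:3]<-1<-2(<-[CH2:4]=[CH:2]1CC[C@@]1(N(C(CC)=O)N=C(S1)NC(=O)CC)C)<-[P](CC[P]2(C(C)C)C(C)C)(C(C)C)C(C)C>>[Cu:3]<-1([CH2:4][CH2:2]CC[C@]2(SC(NC(CC)=O)=NN2C(CC)=O)C)<-[P](C(C)C)(CC[P]1(C(C)C)C(C)C)C(C)C`. At the start Cu3 carries bis(diisopropylphosphino)ethane.

Now the organic partner. C4 is the end carbon of the alkene, a methylene, and C2 is its inner carbon, with one hydrogen and a chain. That chain ends in a ring of sulfur, nitrogen and carbon atoms, with a propanoyl group on a ring nitrogen and a propanamide group on a ring carbon. A methyl group and the chain share another ring carbon, a stereocentre. We leave that ring alone and keep our eyes on the metal. The step is the shift of a hydride from copper to the inner carbon of a bound alkene. In the drawing C2-H3 forms, and Cu3-H3 and Cu3-C2 break. In the final form Cu3 sits on C4, with the phosphorus atoms still on the metal.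

The drawing leaves us some questions. Who chose this direction of addition? The direction of addition was set by the drawing and not found by the calculation, and the direction with Cu3 on C2 is not covered here. Did we try any other part of the molecule? No other reactive group of the molecule was tried. Which spin state do we write down? The complex was treated as a singlet throughout.

Now we turn to the shapes. The neural network potential OrbMol v2 produced the coordinates and energies; the potential was trained to reproduce ωB97M-V/def2-TZVPD, and geometries and energies carry a correction from a small network, which learned at that level from related steps but from none that leave copper on the end carbon. We follow the moving hydrogen first. Cu3-H3 runs from 1.59 Å in the starting form to 1.62 Å at the top of the barrier. C2-H3 is 1.65 Å at the top of the barrier. Next we look at the metal and the inner carbon. Cu3-C2 goes from 2.17 Å in the starting form to 2.10 Å at the top of the barrier. Then we check the bond between the alkene carbons. In the starting form C2-C4 is 1.36 Å, at the top of the barrier 1.42 Å. What can we write for the final form? No bond lengths are quoted for the end, as too few were checked.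

Last, we put up the energies. Numbers mean gas-phase electronic energy, counted from the starting form. The step climbs a 9.8 kcal/mol barrier. A single starting conformer lies behind the barrier. The end lies 15.6 kcal/mol below the start. From there we read a barrier of 25.4 kcal/mol for the way back. Electronic energies contain no zero-point energy, and a hydrogen moves in this step.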